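What does this fluorinated diene do when it reacts as drawn, and how high is its barrier?

Let us read the drawing slowly: `C[C:8](=[CH2:3])/[C:1](F)=[CH:7]\[CH3:9]>>C/[C:8]([CH3:3])=[C:1](\F)[CH:7]=[CH2:9]`. In the reactant, C9 is a methyl carbon that holds H9, and it is joined to C7. C7 is joined to C1, which carries the fluorine. C1 is joined to C8, which carries a methyl group, and C3 is the methylene end on C8. C1 and C8 therefore bear the two substituents, and C9 and C3 are the two ends of a chain of five carbons.

Now compare the two sides of the arrow. H9-C3 forms and H9-C9 breaks. C9-C7 and C1-C8 each rise to a double bond, while C7-C1 and C8-C3 each drop to a single bond.

As drawn, from left to right, this step is a [1,5]-sigmatropic hydrogen shift.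

From these structures one would expect H9 to be shared between C9 and C3 at the saddle point. The forecaster reasoned that the breaking bond and the forming bond would change together. It reasoned that the product side would bring only a slight downhill drift, and that the saddle point would stay near the middle. The forecaster reasoned that the barrier should come from sharing the hydrogen between two carbons, with the fluorine and the methyl group as spectators. It expected a single smooth stage with no intermediate.

Now we can follow the path. The setting, unless another is named: electronic energy, B3LYP-D3(BJ)/def2-SVP, the gas phase, with a barrier measured from the minimum at the reactant end of the path. Charges are IAO charges and bond orders are Wiberg bond orders in the IAO basis.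

Begin with the hydrogen H9 and the two carbons C9 and C3: the point at 3% of the stretch of the path in which the bonds change has an electronic energy at B3LYP-D3(BJ)/def2-SVP in the gas phase of 14.0 kcal/mol above the minimum at the reactant end of the path, with 2.02 Å for H9-C3 (bond order 0.05), 1.11 Å for H9-C9 (0.90).

Where does the transition state lie? The transition state lies at 49% of the stretch of the path in which the bonds change. The blind forecast that the transition state would be central holds: at the transition state the two forming and breaking bonds stand, on average, at 50% of their change in bond order; under 40% counts as early and over 60% as late, so it is central; the per cent of the stretch measures something else, the place on the way.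

Now the two bonds at H9. H9-C3 has made half of its change by 50% of the stretch of the path in which the bonds change, and H9-C9 has made half of its change by 48% of that stretch. At the transition state, H9-C9 and H9-C3 are about equally far along. On the sequence of the two bonds, the blind forecast that the two bonds would change together along the path is left without a verdict here.

How high is the climb? The calculation gives a 38.3 kcal/mol barrier at ωB97M-V/def2-TZVP//B3LYP-D3(BJ)/def2-SVP in the gas phase, in electronic energy, above the minimum at the reactant end of the path. The path's own level has a 33.7 kcal/mol barrier at B3LYP-D3(BJ)/def2-SVP in the gas phase, in electronic energy, above the minimum at the reactant end of the path. The blind forecast of 35.0 kcal/mol for the barrier in electronic energy above the minimum at the reactant end of the path at B3LYP-D3(BJ)/def2-SVP in the gas phase turned out 1.3 kcal/mol too high, which counts as a hit.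

The blind forecast that the path would run in one stage holds: the path has a single stage.

Return to H9, C3 and C9: the point at 95% of the stretch of the path in which the bonds change has an electronic energy at B3LYP-D3(BJ)/def2-SVP in the gas phase of 15.2 kcal/mol above the minimum at the reactant end of the path, with 1.11 Å for H9-C3 (bond order 0.89), 2.02 Å for H9-C9 (0.05).

The point at 95% of that stretch is not the path's end: its energy stands 15.0 kcal/mol above the minimum at the product end of the path. The step has a reaction energy of 0.2 kcal/mol at B3LYP-D3(BJ)/def2-SVP in the gas phase, in electronic energy, between the minima at the two ends of the path.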